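One bond has to be broken in `O=[C:6]1[CH:2]=[C:4](C2OCCO2)[C@H:8]1F>>O=[C:6]=[CH:2]/[C:4](C1OCCO1)=[CH:8]\F`, namely C6-C8, and no bond has to be made between atoms that start out unconnected. Everything else is a change of bond type along one chain of carbons: C6-C2 rises to a double bond, C4-C8 rises to a double bond, and C2-C4 drops to a single bond.

The reactant `O=[C:6]1[CH:2]=[C:4](C2OCCO2)[C@H:8]1F` is a cyclobutenone, and its four-membered ring consists of C6, C2, C4 and C8. Read around that ring, C6 is the carbonyl carbon, C2 carries one hydrogen, C4 carries the dioxolane ring, and C8 carries one hydrogen and the fluorine. The dioxolane is joined to C4 through its acetal carbon, the carbon between the two ring oxygens. C8 is the drawn stereocentre of the reactant, and in the product it is an alkene carbon.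

The product `O=[C:6]=[CH:2]/[C:4](=[CH:8]\F)C1OCCO1` is a vinylketene with no four-membered ring left. C6 and C8 are now the two ends of an open chain of four carbons, with the oxygen on one end and the fluorine on the other. C6 carries two double bonds, one to its oxygen and one to C2, and that is the ketene unit. C2 keeps its hydrogen and is joined by a single bond to C4. C4 keeps the dioxolane and carries the double bond to C8, which keeps its hydrogen and its fluorine. As drawn, the fluorine on C8 and the atom C2 stand cis across that double bond. The five-membered dioxolane ring has the same connections in both drawings, and so has the bond from C4 to its acetal carbon.

Each number in a solvent rests on single points at the gas-phase geometries, in electronic energy at B3LYP-D3(BJ)/def2-SVP, and is set against the gas phase; the barrier is counted from the minimum at the reactant end of the path; up to 0.5 kcal/mol counts as about the same. For this ring opening the calculation finds a barrier of 33.2 kcal/mol in the gas phase. In acetonitrile the conductor-like model raises the barrier by 1.4 kcal/mol and SMD raises it by 2.1 kcal/mol. In toluene the conductor-like model raises the barrier by 0.8 kcal/mol and SMD raises it by 1.6 kcal/mol. In the conductor-like model the barrier comes out 0.6 kcal/mol higher in acetonitrile than in toluene. By charge is meant the IAO charge. The labelled atoms are the carbonyl carbon C6, the two carbons C2 and C4 of the drawn ring double bond, and the fluorine-bearing carbon C8; at them C6-C8 breaks, C6-C2 and C4-C8 rise to double bonds, and C2-C4 drops to a single bond. At the transition state the labelled atoms bear about as much charge, signs aside, as at the reactant end of the path. Of every 100 steps computed alike whose labelled atoms bear about as much charge, signs aside, at the transition state, acetonitrile in the conductor-like model lowers the barrier in 51, leaves it about the same in 33 and raises it in 16: this step is one of the 16 with the higher barrier; in SMD acetonitrile raises this step's barrier.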